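The dipole `[O-:1][N+:6]#[C:9]C1CC1` carries a cyclopropyl ring on C9, which is joined through N6 to the formally negative O1. The alkene `[CH2:4]=[C:7](C)CC` has a methyl and an ethyl group on C7 and an unsubstituted methylene end at C4. In the product `CC[C@:7]1(C)[CH2:4][O:1][N:6]=[C:9]1C1CC1` a new bond C9-C7 forms and a new bond O1-C4 forms, so C7 ends with four carbon neighbours. C9-N6 drops to a double bond, and C7-C4 drops to a single bond. At the transition state the reacting atoms form a ring of five atoms.

From the structures alone the forecaster reasoned that the cyclopropyl group on the dipole carbon would help reactivity electronically and hamper the approach, and it thought that these two effects should cancel. The forecaster argued that the two alkyl groups on the alkene carbon would assist the interaction with the dipole, but it expected the cost of building a quaternary centre to outweigh that help. For the reaction energy the forecaster reasoned that trading two pi bonds for two sigma bonds, with loss of the charge separation, should release much energy. It expected the quaternary centre and the new ring to take a little of that back.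

A convention comes before any energy: unless something else is named, an energy here is an electronic energy at ωB97M-V/def2-TZVP on geometries from B3LYP-D3(BJ)/def2-SVP in the gas phase, and a barrier is counted from the separated molecules. For this saddle point the calculation finds a barrier of 17.2 kcal/mol in electronic energy above the separated molecules at ωB97M-V/def2-TZVP//B3LYP-D3(BJ)/def2-SVP in the gas phase. On the height of the climb, the blind forecast of 14.0 kcal/mol for the barrier in electronic energy above the separated molecules at ωB97M-V/def2-TZVP//B3LYP-D3(BJ)/def2-SVP in the gas phase came out 3.2 kcal/mol too low. The product side lies at a -47.9 kcal/mol reaction energy in electronic energy between the separate, relaxed molecules of the two sides at ωB97M-V/def2-TZVP//B3LYP-D3(BJ)/def2-SVP in the gas phase. The blind forecast of -45.0 kcal/mol for the reaction energy in electronic energy between the separate, relaxed molecules of the two sides at ωB97M-V/def2-TZVP//B3LYP-D3(BJ)/def2-SVP in the gas phase came out 2.9 kcal/mol too high.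

The same saddle point can be quoted in other kinds of energy. For the zero-point correction, going from electronic energy to electronic energy with zero-point energy at B3LYP-D3(BJ)/def2-SVP in the gas phase moves the barrier, counted from the separated molecules, by 0.9 kcal/mol, which counts as about the same. Next in line is a barrier of 17.6 kcal/mol in enthalpy above the separated molecules at ωB97M-V/def2-TZVP//B3LYP-D3(BJ)/def2-SVP in the gas phase. The harmonic treatment yields a barrier of 30.8 kcal/mol in free energy (harmonic, 1 atm) above the separated molecules at ωB97M-V/def2-TZVP//B3LYP-D3(BJ)/def2-SVP in the gas phase. With the low modes handled separately the result is a barrier of 31.4 kcal/mol in free energy (low modes after Grimme, 1 atm) above the separated molecules at ωB97M-V/def2-TZVP//B3LYP-D3(BJ)/def2-SVP in the gas phase. The standard state of a free energy fixes the reference concentration or pressure at which every species is counted, and for dissolved species the customary choice is one mole per litre. In that state the computed value is a barrier of 29.5 kcal/mol in free energy (low modes after Grimme, 1 M) above the separated molecules at ωB97M-V/def2-TZVP//B3LYP-D3(BJ)/def2-SVP in the gas phase.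

The other choice is the starting point of the count. Dipole and alkene form a complex ahead of the saddle point, and from there the optimised structures give a barrier of 22.1 kcal/mol in electronic energy above the complex of the two partners at ωB97M-V/def2-TZVP//B3LYP-D3(BJ)/def2-SVP in the gas phase. On the distance between the two zeros, counted from the complex of the two partners the barrier in electronic energy at B3LYP-D3(BJ)/def2-SVP in the gas phase is 6.9 kcal/mol higher than counted from the separated molecules. One caution: in a basis of this size each partner borrows the other's basis functions once the two are close, which lowers the complex and the transition state by a few kcal/mol against the separated molecules (basis-set superposition).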